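Let me read the drawing. I take one member as drawn: `c1ccc([N+:8](=[CH2:1])[O-:4])cc1.O=[N+]([O-])[CH:9]=[CH2:5]>>O=[N+]([O-])[C@@H:9]1[O:4][N:8](c2ccccc2)[CH2:1][CH2:5]1`.

On the left stands `c1ccc([N+:8](=[CH2:1])[O-:4])cc1`. N8 carries the phenyl ring, and it is bonded to O4 and to the methylene carbon C1. The drawing gives N8 a formal positive charge and O4 a formal negative charge. This molecule is the same in all four members.

Its partner here is `O=[N+]([O-])[CH:9]=[CH2:5]`. C5 is a methylene end. C9 carries the nitro group.

Now the other three partners. I see `FC(F)(F)[CH:9]=[CH2:5]` with the trifluoromethyl group on C9, `O=C[CH:9]=[CH2:5]` with the formyl group on C9, and `CO[CH:9]=[CH2:5]` with the methoxy group on C9. So one thing varies, and it sits directly on a reacting atom. C5 stays a methylene end throughout.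

I sort the groups by the atom bonded to C9. That atom is carbon in the formyl and trifluoromethyl members. It is nitrogen in the nitro member. It is oxygen in the methoxy member.

Next, the bonds. C1-C5 forms. O4-C9 forms. C1-N8 drops to a single bond. C5-C9 drops to a single bond. At the transition state the reacting atoms form a ring of five atoms: O4, N8, C1, C5 and C9. The drawn product of this member is `O=[N+]([O-])[C@H:9]1[CH2:5][CH2:1][N:8](c2ccccc2)[O:4]1`. In it, C9 carries four different groups.

I have three questions now. How high is the climb for each member? How do the two new bonds stand at the transition state? Which other quantity goes along with the climb?

I need energies for that. The level is ωB97M-V/def2-TZVP//B3LYP-D3(BJ)/def2-SVP in the gas phase, the energies are given in electronic energy and a barrier is counted from the separated molecules, unless something else is named.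

Between the nitro and trifluoromethyl members, the calculation says that the barrier in electronic energy above the separated molecules at ωB97M-V/def2-TZVP//B3LYP-D3(BJ)/def2-SVP in the gas phase for the trifluoromethyl member, 6.4 kcal/mol, is higher than that for the nitro member, 3.3 kcal/mol. For the formyl and methoxy members, I find in the calculation that the barrier in electronic energy above the separated molecules at ωB97M-V/def2-TZVP//B3LYP-D3(BJ)/def2-SVP in the gas phase for the methoxy member, 7.4 kcal/mol, is higher than that for the formyl member, 4.8 kcal/mol. Across all four, the computed barriers span a range of 4.1 kcal/mol between the lowest and the highest value of the barrier in electronic energy above the separated molecules at ωB97M-V/def2-TZVP//B3LYP-D3(BJ)/def2-SVP in the gas phase in the series.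

I take the reaction energies next. In rising order of the reaction energy in electronic energy between the separate, relaxed molecules of the two sides at ωB97M-V/def2-TZVP//B3LYP-D3(BJ)/def2-SVP in the gas phase: the methoxy member, -43.4 kcal/mol; the nitro member, -41.9 kcal/mol; the trifluoromethyl member, -40.8 kcal/mol; the formyl member, -37.3 kcal/mol.

Does the reaction energy go along with the barrier here?

Among the four members, in three of the five pairs that differ in both, the lower barrier in electronic energy above the separated molecules at ωB97M-V/def2-TZVP//B3LYP-D3(BJ)/def2-SVP in the gas phase goes with the higher reaction energy between the separate, relaxed molecules of the two sides, in the other two with the lower: the two do not go one way together.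

Now the transition state itself. I fix my terms for it: by bond order is meant the Wiberg bond order in the IAO basis, by charge the IAO charge, at B3LYP-D3(BJ)/def2-SVP. In the calculation, the transition state is early in all four members.

Which distances does the forming ring have at that point? In rising order of the length of C1-C5 at the transition state: the formyl member, 2.09 Å, and the nitro member, 2.10 Å, about the same; the trifluoromethyl member, 2.17 Å, and the methoxy member, 2.18 Å, about the same. The other new bond comes next: in rising order of the length of O4-C9 at the transition state: the trifluoromethyl member, 2.20 Å; the nitro member, 2.28 Å; the methoxy member, 2.35 Å, and the formyl member, 2.38 Å, about the same.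

How do the two new bonds compare within one member? I take two members. At the transition state of the formyl member, C1-C5 is further along than O4-C9. Likewise, at the transition state of the nitro member, O4-C9 is less advanced than C1-C5.

Does the O4-C9 distance go along with the barrier here?

Among the four members, in two of the four pairs that differ in both, the lower barrier in electronic energy above the separated molecules at ωB97M-V/def2-TZVP//B3LYP-D3(BJ)/def2-SVP in the gas phase goes with the shorter O4-C9 distance at the transition state, in the other two with the longer: the two do not go one way together; in one further pair the barrier differs though that distance does not.

Now the charges. C9 carries the varied group, and I read that atom now: in rising order of the charge on C9 at the transition state: the formyl member, -0.17 e, and the trifluoromethyl member, -0.15 e, about the same; the nitro member, -0.07 e; the methoxy member, 0.12 e.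

Does the charge on C9 go along with the barrier here?

Among the four members, in two of the four pairs that differ in both, the lower barrier in electronic energy above the separated molecules at ωB97M-V/def2-TZVP//B3LYP-D3(BJ)/def2-SVP in the gas phase goes with the more negative charge on C9 at the transition state, in the other two with the more positive: the two do not go one way together; in one further pair the barrier differs though that charge does not.

Now C5, the methylene end. I read it in pairs. The calculation has -0.28 e on C5 at the transition state of the nitro member, beside -0.30 e on C5 at the transition state of the trifluoromethyl member. The second pair has -0.26 e on C5 at the transition state of the formyl member, beside -0.35 e on C5 at the transition state of the methoxy member.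

One atom remains for me. O4 is the atom that joins C9 in the new bond. In rising order of the charge on O4 at the transition state: the methoxy member, -0.52 e; the formyl member, -0.43 e, and the trifluoromethyl member, -0.43 e, and the nitro member, -0.42 e, about the same.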